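`FC(F)(F)[C:1]#[N+:3][O-:8].[CH2:9]=[S:5]`

C1 carries the trifluoromethyl group and is joined by a triple bond to N3, which bears a formal positive charge. O8 is bound to N3 and bears the formal negative charge. In the partner molecule, C9 is a methylene end with two hydrogens, doubly bound to S5, and S5 has no other neighbour. The step as drawn is `FC(F)(F)[C:1]#[N+:3][O-:8].[CH2:9]=[S:5]>>FC(F)(F)[C:1]1=[N:3][O:8][CH2:9][S:5]1`.

As drawn, from left to right, this step is a 1,3-dipolar cycloaddition of a nitrile oxide to a thiocarbonyl group.

Reading across the arrow, two bonds form: C1-S5 and O8-C9. On the left, S5 and C1 stand in different molecules, as do O8 and C9. The new bond at S5 ties it to the carbon that bears the trifluoromethyl group, and the new bond at O8 ties it to the methylene carbon. The molecule on the right of the arrow is a five-membered ring. Its members, in order round the ring, are C1, N3, O8, C9 and S5. On that side, C1-N3 is drawn as a double bond, and S5-C9 drops to a single bond. The trifluoromethyl group stays on C1, C9 keeps its two hydrogens, and no atom of the ring is drawn with a formal charge.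

What the structures leave open is the path between these two drawings, and that takes numbers. For these, the level is B3LYP-D3(BJ)/def2-SVP in the gas phase and the energies are given in electronic energy, unless something else is named; a barrier is counted from the complex of the two partners. Bond orders are Wiberg bond orders in the IAO basis and charges are IAO charges.

The two pairs of atoms to watch are C1 and S5, and O8 and C9. How far apart are they, and what is the energy, near the start of the stretch in which the bonds change? 4% into the stretch of the path in which the bonds change, the electronic energy at B3LYP-D3(BJ)/def2-SVP in the gas phase stands at 2.0 kcal/mol above the complex of the two partners; C1-S5 is 2.76 Å long (bond order 0.08), O8-C9 is 2.69 Å long (0.07).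

Where does the transition state lie? The transition state comes at 32% of the stretch of the path in which the bonds change.

And how far have the bond changes come there? Judged by how far the bond changes have come at the transition state, 22% on average (under 40% early, over 60% late), the transition state is early; the per cent of the stretch says where it lies on the way, which is another measure. The path runs in one stage.

How high is the saddle point? The climb comes out as a barrier of 4.1 kcal/mol in electronic energy above the complex of the two partners at B3LYP-D3(BJ)/def2-SVP in the gas phase. Beside it stands a barrier of 6.0 kcal/mol in electronic energy above the complex of the two partners at ωB97M-V/def2-TZVP//B3LYP-D3(BJ)/def2-SVP in the gas phase.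

Now C1-S5 and O8-C9 once more: how long are they, and what bond orders do they carry, at the next point of the path? 48% into the stretch of the path in which the bonds change, the electronic energy at B3LYP-D3(BJ)/def2-SVP in the gas phase stands at 1.7 kcal/mol above the complex of the two partners; C1-S5 is 2.29 Å long (bond order 0.47), O8-C9 is 2.19 Å long (0.38).

The point at 48% of that stretch is not the path's end: its energy stands 43.3 kcal/mol above the minimum at the product end of the path. The calculation finds a reaction energy in electronic energy between the minima at the two ends of the path at B3LYP-D3(BJ)/def2-SVP in the gas phase that comes to -41.6 kcal/mol. B3LYP-D3(BJ)/def2-SVP puts this step's reaction energy too high: on the same geometries ωB97M-V/def2-TZVP gives -51.2 kcal/mol.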